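In `O=[c:2]1[o:5][n:4][c:3](-[c:1]2ccccn2)[o:8]1>>O=[C:2]=[O:5].c1cc[c:1]([N:4]=[C:3]=[O:8])nc1`, which bonds have to be made and broken, and what is each molecule on the two sides?

The step drawn here, read from left to right, is a loss of carbon dioxide from a dioxazolone to an isocyanate (the Lossen type).

One bond has to form, C1-N4, and three have to break: C1-C3, N4-O5 and C2-O8. Let us take the molecules one at a time, beginning on the left. The reactant is a dioxazolone, a five-membered ring of two carbons, two oxygens and one nitrogen, with a pyridine ring as its one substituent. Read round the ring, the atoms are C2, O5, N4, C3 and O8, and O8 closes back onto C2. C2 is a carbonyl carbon: it carries an unlabelled oxygen by a double bond and has O5 and O8 as its ring neighbours. C3 carries the pyridine ring through C1, a ring carbon that stands next to the pyridine nitrogen. The right side holds two separate molecules. One is carbon dioxide, built from C2, O5 and the unlabelled oxygen, and there O5-C2 rises to a double bond. The other is the isocyanate, where C1 has passed from C3 to N4. In that molecule C3-O8 rises to a double bond, and C3 has N4 and O8 as its only neighbours, with O8 at the open end of the chain. Reaction energies are differences between the separate, relaxed molecules of the two sides; all energies are electronic energies in the gas phase; the two levels differ in how the energy is computed, not in the structures: the geometries are those of B3LYP-D3(BJ)/def2-SVP. For this step the calculation gives a reaction energy of -47.1 kcal/mol at B3LYP-D3(BJ)/def2-SVP and of -50.9 kcal/mol at B3LYP-D3(BJ)/def2-TZVP; that is a shift of -3.8 kcal/mol. Over 256 counted steps of this class, the same change of level shifts the reaction energy by -3.9 kcal/mol in the median, by -4.5 kcal/mol to -3.5 kcal/mol in eight of ten; this step, one of those counted, lies inside that span. For a further step in this class, the reaction energy at B3LYP-D3(BJ)/def2-TZVP is estimated as the one at B3LYP-D3(BJ)/def2-SVP less 3.9 kcal/mol; 0.6 kcal/mol is the margin, that span's farthest reach from its median; what the margin covers is the shift's spread among the counted steps, not the error of either level. For this step the rule yields -47.1 kcal/mol less 3.9 kcal/mol, that is -51.0 kcal/mol; the calculation at B3LYP-D3(BJ)/def2-TZVP has -50.9 kcal/mol; the two values lie 0.1 kcal/mol apart, inside the margin.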